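`Fc1ccc([C:3]#[N+:4][O-:5])cc1.C/[CH:2]=[CH:8]/Cl`

The ring of reacting atoms at the saddle point has five members, C2, C3, N4, O5 and C8, and the step that passes through it is drawn as `Fc1ccc([C:3]#[N+:4][O-:5])cc1.C/[CH:2]=[CH:8]/Cl>>C[C@@H:2]1[C:3](c2ccc(F)cc2)=[N:4][O:5][C@H:8]1Cl`. As drawn, from left to right, this step is a 1,3-dipolar cycloaddition of a nitrile oxide to an alkene.

The nitrile oxide is `[O-:5][N+:4]#[C:3]c1ccc(F)cc1`. Its three-atom chain runs from C3 through N4 to O5. C3 is joined to N4 by a triple bond, N4 carries a positive formal charge, and O5, joined to N4 by a single bond, carries a negative one. The remaining bond of C3 goes to a benzene ring, which bears a fluorine atom para to C3.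

The alkene is `C/[CH:2]=[CH:8]/Cl`. Its double bond links C2 and C8. C2 bears a methyl group and a hydrogen, C8 bears a chlorine atom and a hydrogen, and the methyl group and the chlorine are drawn trans across the double bond.

Two bonds form, C3-C2 and O5-C8, one at each end of the three-atom chain. This pairing places O5 on the carbon that bears chlorine and C3 on the carbon that bears the methyl group. C3-N4 drops to a double bond, and C2-C8 drops to a single bond. The drawn structures show no bond breaking and no atom leaving.

What is new in `C[C@@H:2]1[C:3](c2ccc(F)cc2)=[N:4][O:5][C@H:8]1Cl` is a five-membered ring closed by those two bonds, neutral as drawn, with the formal charges on N4 and O5 gone and with C2 and C8 drawn as stereocentres. The drawing itself says nothing on the timing of the two new bonds.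

Both barriers count from the separated molecules, at B3LYP-D3(BJ)/def2-SVP, with geometries and harmonic frequencies of that level, as ideal gases at 298.15 K and 1 atm each; in this class two molecules meet at the saddle point. Added here are the changes in zero-point energy and thermal enthalpy and the entropy term, which is minus the temperature times the change in entropy. 10.9 kcal/mol in electronic energy, 23.8 kcal/mol in free energy: a correction of +12.9 kcal/mol. Two molecules become one unit at the saddle point, so free motion turns into vibration: the entropy term alone comes to +12.6 kcal/mol. Over 1,460 counted reactions of the class: a median of +13.2 kcal/mol, +11.6 kcal/mol to +14.5 kcal/mol for four in five; here it lies inside that range. For a further reaction of the class: its electronic barrier plus 13.2 kcal/mol, margin 1.6 kcal/mol: enough in at least four of five counted reactions. This reaction's own sum, 24.1 kcal/mol, misses the computed 23.8 kcal/mol by 0.3 kcal/mol: inside the margin.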